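For the step `C[N+:3]([B-:8](F)(F)[CH2:7][C:5](c1ccoc1)=[CH2:4])=[CH2:2]>>C[N:3]([B:8](F)F)[CH2:2][CH2:4][C:5](c1ccoc1)=[CH2:7]`, which bonds change, how high is the barrier, and what margin goes with it on a further step of the same class?

In the reactant, N3 carries a formal positive charge and bears a methyl group, a double bond to the methylene carbon C2, and a bond to B8. B8 carries a formal negative charge and bears two fluorines and the methylene carbon C7. C7 is bonded to C5, which bears a furan ring and a double bond to the terminal methylene carbon C4.

As drawn, from left to right, this step is a transfer of the allyl group from boron to the imine carbon within the adduct of an allylborane with an imine, over a ring of six, giving an aminoborane.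

The new bond is C4-C2, between the methylene end of the alkene and the methylene end of the imine. C7-B8 breaks. In the same step C5-C7 rises to a double bond, C4-C5 drops to a single bond, and N3-C2 drops to a single bond. At the saddle point C2, N3, B8, C7, C5 and C4 form a ring of six atoms, lying roughly as in the boat form of cyclohexane. In the product `[CH2:7]=[C:5]([CH2:4][CH2:2][N:3](C)[B:8](F)F)c1ccoc1`, the new C4-C2 bond links N3 to C5 through two methylene groups, C7 is the terminal methylene carbon of the alkene, and N3 and B8 are neutral.

The two barriers told here count from the reactant at its lowest located minimum; in this class one molecule passes through the saddle point; all at B3LYP-D3(BJ)/def2-SVP, geometries and harmonic frequencies too, as an ideal gas at 298.15 K and 1 atm. From electronic to Gibbs free energy a barrier adds three changes: zero-point energy, thermal enthalpy, and entropy times minus the temperature. This step has an electronic barrier of 11.7 kcal/mol; in free energy it stands at 12.6 kcal/mol: a correction of +0.9 kcal/mol. Taken alone the entropy term amounts to +1.6 kcal/mol; with one molecule, translation is kept and rotation nearly so, and what changes is vibration. Over 192 counted steps of the class: a median correction of +1.6 kcal/mol, +1.0 kcal/mol to +2.4 kcal/mol for four in five; this step's correction lies under that range. With only the electronic barrier of a further step in hand: add 1.6 kcal/mol, keep 0.8 kcal/mol as margin; at least four of five counted steps lay inside. On this step the rule predicts 13.3 kcal/mol, the calculation finds 12.6 kcal/mol, 0.7 kcal/mol away, inside the margin; the margin is the greater distance from the median to an end of the range, so a step past the end nearer the median may still fall inside it.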